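Bonds to make and break, by label, in `C[Si](C)(C)C[C@@H:7]1[CH2:9][N:2](C)[C:1]1=O>>C[N:2]=[C:1]=O.C[Si](C)(C)C[CH:7]=[CH2:9]`: C7-C1 and C9-N2 break, and no new pair of atoms gets linked. The step drawn here, read from left to right, is a [2+2] cycloreversion of a beta-lactam to an alkene and an isocyanate. On the left stands one molecule, a four-membered lactam ring. Its ring atoms run N2, C1, C7, C9 and back to N2. N2 carries a methyl group. C1 is the carbonyl carbon. C7 is a stereocentre with one hydrogen and a trimethylsilylmethyl group. C9 is a ring methylene. C7-C1 is the ring's link between the carbonyl carbon and the stereocentre, and C9-N2 is its link between the methylene and the nitrogen. On the right stand two molecules. One is methyl isocyanate, built from N2, its methyl group, C1 and the carbonyl oxygen. N2-C1 rises to a double bond, and C1 has double bonds to N2 and to oxygen on this side. The other is allyltrimethylsilane, where C7-C9 rises to a double bond. C9 is its methylene end, and C7 is the alkene carbon with one hydrogen and the trimethylsilylmethyl group. C7 is no stereocentre on this side. Reaction energies are differences between the separate, relaxed molecules of the two sides; only the level of the energy changes: the geometries are those of B3LYP-D3(BJ)/def2-SVP; the comparison is of electronic energies in the gas phase. This step's reaction energy is 19.4 kcal/mol at B3LYP-D3(BJ)/def2-SVP and 11.4 kcal/mol at B3LYP-D3(BJ)/def2-TZVP: a shift of -8.0 kcal/mol. Among the 46 steps counted for this class, the same change of level shifts the reaction energy by -6.6 kcal/mol in the median, by -7.4 kcal/mol to -6.4 kcal/mol in eight of ten; among those counted, this step lies under that span. As to a further step of the class, its reaction energy at B3LYP-D3(BJ)/def2-SVP less 6.6 kcal/mol stands for the one at B3LYP-D3(BJ)/def2-TZVP, with a margin of 0.8 kcal/mol (how far the span above reaches from its median); what the margin covers is the shift's spread among the counted steps, not the error of either level. Worked on this step, 19.4 kcal/mol less 6.6 kcal/mol makes 12.8 kcal/mol, where B3LYP-D3(BJ)/def2-TZVP gives 11.4 kcal/mol, a gap of 1.4 kcal/mol, outside the margin.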